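`C[C:2]1=[C:4](Cl)[CH2:6][C:9](=[O:3])[CH2:8]1>>C[C:2]([C:4](Cl)=[CH2:6])=[CH2:8].[C-:9]#[O+:3]`

`C[C:2]1=[C:4](F)[CH2:6][C:9](=[O:3])[CH2:8]1>>C[C:2]([C:4](F)=[CH2:6])=[CH2:8].[C-:9]#[O+:3]`

Taken from left to right as drawn, each of the two reactions is a cheletropic loss of carbon monoxide from a cyclic ketone to a diene.

Both the chloro member and the fluoro member start from a five-membered cyclic ketone with a methyl group on the ring, and the labels run alike. The left-hand side of each is that one ring molecule; the right-hand side is two molecules, an open-chain diene and carbon monoxide. C6-C9 and C8-C9 break, and C9 and O3 stand apart on the right-hand side as carbon monoxide. C6-C4 rises to a double bond and C2-C8 rises to a double bond, while C4-C2 drops to a single bond. C9-O3 is drawn double on the left-hand side and triple on the right-hand side. The one changed group is the atom on C4: chlorine in the chloro member, fluorine in the fluoro member. On the left-hand side it sits on C4, an atom whose bonds change, in the ring double bond to C2. On the right-hand side it sits on C4 again, at the double bond to C6 in the diene.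

Both reaction energies are defined alike: the difference between the separate, relaxed molecules of the two sides, with the left-hand side subtracted; the reaction energies compared come from the single level B3LYP-D3(BJ)/def2-SVP, for the gas phase; the same structures, optimised at B3LYP-D3(BJ)/def2-SVP, are used for both kinds of energy, and the harmonic frequencies come from that level; lower means more negative or less positive, and a lower member is named only where the two differ by more than 1.0 kcal/mol; the zero-point-corrected energy of a molecule is its electronic energy together with what its harmonic vibrations hold at absolute zero. The reaction energies in electronic energy are 31.8 kcal/mol (the chloro member) and 28.2 kcal/mol (the fluoro member): the fluoro member is lower in reaction energy by 3.6 kcal/mol. In the zero-point-corrected energy the chloro member shows a reaction energy of 28.0 kcal/mol, the fluoro member one of 24.4 kcal/mol; the fluoro member's reaction energy is the lower of the two, by 3.6 kcal/mol. Run the fluoro member's reaction forwards and the chloro member's backwards, on paper: the energy of that exchange is the fluoro member's reaction energy less the chloro member's. From electronic energy to the zero-point-corrected energy, -3.8 kcal/mol is the shift of the chloro member's reaction energy and -3.8 kcal/mol that of the fluoro member's: the difference stays at -3.6 kcal/mol, the same to the tenth. For this class the count runs over 320 pairs, which draw on 264 reactions: one reaction energy shifts by 4.1 kcal/mol and a pair's difference by 0.1 kcal/mol (median sizes); in eight pairs out of ten the difference changes by 0.3 kcal/mol at most; for the 192 pairs that can be ranked in electronic energy, the ranking in the zero-point-corrected energy is the same in 178, reversed in none and too close to call in 14; this pair is one of the pairs counted for the class. In the case of one more pair from this class, take the difference as it stands in electronic energy and use that value in the zero-point-corrected energy: eight pairs out of ten stay within 0.3 kcal/mol; in 178 of the 192 ranked pairs the lower member stays the same; a difference changes by 0.1 kcal/mol in the median, a reaction energy on its own shifts by 4.1 kcal/mol: at least twice as much; the counts compare one setting with the other and give no verdict on the harmonic treatment. In this pair the difference is the same to the tenth at both settings, within the rule's 0.3 kcal/mol; in electronic energy as in the zero-point-corrected energy, the lower reaction energy belongs to the fluoro member.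

How often such an estimate holds was counted on some computed cases of the class; for further cases it may hold less often.

With the geometries unchanged, a better level, ωB97M-V/def2-TZVP, gives electronic reaction energies of +26.5 kcal/mol for the chloro member and +23.1 kcal/mol for the fluoro member.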